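Look at the two structures with me, as the forecaster saw them. The forecaster thought at once of a ring closure, in which a three-atom fragment would add across a carbon-carbon double bond. What can you read off the drawing yourself? Partner A is `[CH:2]#[N+:3][CH2-:8]`, which bears C2, N3 and C8, and partner B is `[CH2:1]=[C:7](C)[N+](=O)[O-]`, which bears C1 and C7. The whole change is `[CH:2]#[N+:3][CH2-:8].C[C:7]([N+](=O)[O-])=[CH2:1]>>C[C@:7]1([N+](=O)[O-])[CH2:8][N:3]=[CH:2][CH2:1]1`. The bonds C2-C1 and C8-C7 form, and nothing breaks. The product `C[C@@:7]1([N+](=O)[O-])[CH2:1][CH:2]=[N:3][CH2:8]1` is a five-membered ring, and C7 in it carries both the methyl group and the nitro group.

How did the reasoning go on from there? The forecaster reasoned that the three-atom partner would be a strong electron donor and that the nitro group would make the alkene a strong acceptor. It reasoned that the main interaction should be donation into the empty orbital of the alkene, which was thought to have its largest lobe at the unsubstituted end. The forecaster judged that the nitrile carbon would be the best match for that end, so the bond there was expected to be the shorter one at the saddle point. The other new bond would have to reach a carbon that bears two groups, and the forecaster thought that this carbon would have little acceptor character. That contact was therefore expected to stay long at the saddle point. The forecaster argued that the good pairing of donor and acceptor should keep the climb from the complex small, and that the dipole should need little distortion. With neither bond expected to be much developed, the forecaster pictured a geometry that should stand close to the reactants.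

Now to the calculation, one item at a time. Where do you look at the start? At the carbon-carbon contacts in the optimised saddle point. That structure has a single imaginary frequency of 314i cm-1, and it shows C2-C1 at 2.26 Å at the transition state. The forecast of 2.15 Å for C2-C1 is 0.11 Å shorter than the calculated value and counts as a hit. What about the contact at the carbon with the two groups? The same structure has C8-C7 at 2.76 Å. On this second distance, the forecast of 2.75 Å for C8-C7 is 0.01 Å shorter than the calculated value and counts as a hit.

Distances alone do not tell you how much bonding there is, and for that you need a convention: by bond order is meant the Wiberg bond order in the IAO basis, by charge the IAO charge, at B3LYP-D3(BJ)/def2-SVP. In these terms the saddle point carries a bond order of 0.30 for C2-C1 at the transition state and a bond order of 0.13 for C8-C7. The double bond of partner B is touched as well, with a bond order of 1.58 for C1-C7. How far along does that place the new bonds? On average the two forming bonds stand at 20% of their change in bond order. As to the position of the saddle point on the path, the blind forecast that the transition state would be early holds: the transition state is early.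

Has charge moved between the two molecules by then? In the computed structure partner A has given up 0.22 e of charge at the transition state. The frontier orbitals can be set beside this: the gap from the HOMO of partner A to the LUMO of partner B at B3LYP-D3(BJ)/def2-SVP, 3.3 eV, is smaller than the gap from the HOMO of partner B to the LUMO of partner A at B3LYP-D3(BJ)/def2-SVP, 7.6 eV.

What remains is the energy, and you need its convention before any value: energies are given in electronic energy at ωB97M-V/def2-TZVP//B3LYP-D3(BJ)/def2-SVP in the gas phase, unless something else is named, and a barrier is counted from the complex of the two partners. Between the ends of the path the calculation finds a reaction energy of -72.6 kcal/mol in electronic energy between the minima at the two ends of the path at ωB97M-V/def2-TZVP//B3LYP-D3(BJ)/def2-SVP in the gas phase. And how high is the climb? It comes out as a 5.8 kcal/mol barrier in electronic energy above the complex of the two partners at ωB97M-V/def2-TZVP//B3LYP-D3(BJ)/def2-SVP in the gas phase. For this height, the blind forecast of 6.0 kcal/mol for the barrier in electronic energy above the complex of the two partners at ωB97M-V/def2-TZVP//B3LYP-D3(BJ)/def2-SVP in the gas phase lies 0.2 kcal/mol over the calculated value and counts as a hit.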